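What sits on the atoms that react? In `[S-:5][N+:1]#[C:4]c1ccccc1` a phenyl ring is bonded to C4, C4 is triple-bonded to N1, and N1 carries S5. N1 bears the formal plus charge and S5 the formal minus charge. In `[CH2:8]=[CH:6]OC` a methoxy group sits on C6, and C8 is the bare methylene end of the double bond. The product `CO[C@H:6]1[CH2:8][C:4](c2ccccc2)=[N:1][S:5]1` holds a five-membered ring. Two bonds form, C4-C8 and S5-C6. The triple bond C4-N1 stands as a double bond in that ring, and C8-C6 drops to a single bond.

What might one foresee from these structures alone? The forecaster reasoned that a fragile, high-energy dipole with a small frontier gap should react readily. It expected the electron-rich double bond of the enol ether to ease the climb further. The forecaster reasoned that turning two pi bonds into two sigma bonds should release much energy, and that the loss of an unstable dipole should add to that release. It expected the weak bonds to sulfur and the ring itself to temper this.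

How high is the saddle point? The level is ωB97M-V/def2-TZVP//B3LYP-D3(BJ)/def2-SVP in the gas phase and the energies are given in electronic energy, unless something else is named; a barrier is counted from the separated molecules. The calculation finds a 9.4 kcal/mol barrier in electronic energy above the separated molecules at ωB97M-V/def2-TZVP//B3LYP-D3(BJ)/def2-SVP in the gas phase. The blind forecast of 10.0 kcal/mol for the barrier in electronic energy above the separated molecules at ωB97M-V/def2-TZVP//B3LYP-D3(BJ)/def2-SVP in the gas phase came out 0.6 kcal/mol too high, which counts as a hit.

Where does the step end? Set against its two reactants, `CO[C@H]1CC(c2ccccc2)=NS1` lies at a reaction energy of -50.2 kcal/mol in electronic energy between the separate, relaxed molecules of the two sides at ωB97M-V/def2-TZVP//B3LYP-D3(BJ)/def2-SVP in the gas phase. The blind forecast of -45.0 kcal/mol for the reaction energy in electronic energy between the separate, relaxed molecules of the two sides at ωB97M-V/def2-TZVP//B3LYP-D3(BJ)/def2-SVP in the gas phase came out 5.2 kcal/mol too high.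

What does zero-point energy do to the climb? Going from electronic energy to electronic energy with zero-point energy at B3LYP-D3(BJ)/def2-SVP in the gas phase moves the barrier, counted from the separated molecules, by 0.6 kcal/mol, which counts as about the same. The computed value is a 9.9 kcal/mol barrier in electronic energy with zero-point energy above the separated molecules at ωB97M-V/def2-TZVP//B3LYP-D3(BJ)/def2-SVP in the gas phase.

And enthalpy? Going from electronic energy to enthalpy at B3LYP-D3(BJ)/def2-SVP in the gas phase moves the barrier, counted from the separated molecules, by 0.3 kcal/mol, which counts as about the same. The enthalpy of activation is the heat taken up at constant pressure in going from the separated molecules to the saddle point. Counted this way, the step shows a 9.7 kcal/mol barrier in enthalpy above the separated molecules at ωB97M-V/def2-TZVP//B3LYP-D3(BJ)/def2-SVP in the gas phase.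

What happens with free energy? Going from electronic energy to free energy (harmonic, 1 atm) at B3LYP-D3(BJ)/def2-SVP in the gas phase raises the barrier, counted from the separated molecules, by 12.1 kcal/mol. The calculation arrives at a 21.5 kcal/mol barrier in free energy (harmonic, 1 atm) above the separated molecules at ωB97M-V/def2-TZVP//B3LYP-D3(BJ)/def2-SVP in the gas phase.

Does the treatment of the low modes matter? Going from electronic energy to free energy (low modes after Grimme, 1 atm) at B3LYP-D3(BJ)/def2-SVP in the gas phase raises the barrier, counted from the separated molecules, by 12.8 kcal/mol. This treatment yields a 22.2 kcal/mol barrier in free energy (low modes after Grimme, 1 atm) above the separated molecules at ωB97M-V/def2-TZVP//B3LYP-D3(BJ)/def2-SVP in the gas phase.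

One question remains, the standard state. Going from electronic energy to free energy (harmonic, 1 M) at B3LYP-D3(BJ)/def2-SVP in the gas phase raises the barrier, counted from the separated molecules, by 10.3 kcal/mol. That choice yields a 19.6 kcal/mol barrier in free energy (harmonic, 1 M) above the separated molecules at ωB97M-V/def2-TZVP//B3LYP-D3(BJ)/def2-SVP in the gas phase. Going from electronic energy to free energy (low modes after Grimme, 1 M) at B3LYP-D3(BJ)/def2-SVP in the gas phase raises the barrier, counted from the separated molecules, by 11.0 kcal/mol. With both choices made, the saddle point stands at a 20.3 kcal/mol barrier in free energy (low modes after Grimme, 1 M) above the separated molecules at ωB97M-V/def2-TZVP//B3LYP-D3(BJ)/def2-SVP in the gas phase.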